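`O=C[C:5]1=[CH:3][C:2](=O)[C@@H:9]1F`

The reactant is a four-membered ring of the carbons C2, C3, C5 and C9. C2 carries the ring's ketone oxygen and is bonded to C3 and C9. C3 bears one hydrogen and is joined to C5 by the ring's double bond. C5 carries a formyl group, and its other ring neighbour is C9. C9 is the stereocentre of the ring and bears one fluorine and one hydrogen. The carbon with the fluorine therefore stands next to both the carbonyl carbon and the carbon with the formyl group. The step reads `O=C[C:5]1=[CH:3][C:2](=O)[C@@H:9]1F>>O=C/[C:5]([CH:3]=[C:2]=O)=[CH:9]\F`. The step drawn here, read from left to right, is an electrocyclic ring opening of a cyclobutenone to a vinylketene.

The drawing shows what has to change. C2-C9 breaks, and the ring is lost. C2-C3 rises to a double bond, which gives C2 two double bonds, one to oxygen and one to C3. C5-C9 rises to a double bond, and C3-C5 drops to a single bond. One bond breaks and none forms. The formyl group stays on C5 and the fluorine stays on C9 on both sides of the arrow, and the open chain of the product runs from C2 through C3 and C5 to C9.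

Several things remain open. How high is the saddle point? Where does it lie within the stretch of the path in which the bonds change? Is there an intermediate on the way? Where does C2-C9 reach the middle of its change?

The bond to follow is the one that breaks, through its length and its bond order, and bond orders are Wiberg bond orders in the IAO basis. For the energies, unless something else is named, an energy here is an electronic energy at B3LYP-D3(BJ)/def2-SVP in the gas phase, and a barrier is counted from the minimum at the reactant end of the path. The carbonyl carbon and the carbon bearing the fluorine are the pair to look at along the climb: at 23% of the stretch of the path in which the bonds change the electronic energy at B3LYP-D3(BJ)/def2-SVP in the gas phase is 10.7 kcal/mol above the minimum at the reactant end of the path, with C2-C9 at 1.74 Å (bond order 0.78).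

Attention then turns to the saddle point and its place on the path. The transition state lies at 56% of the stretch of the path in which the bonds change, and judged by how far the bond changes have come, the transition state is central. The climb to it comes out as a 19.7 kcal/mol barrier in electronic energy above the minimum at the reactant end of the path at B3LYP-D3(BJ)/def2-SVP in the gas phase. Beside it stands a 23.7 kcal/mol barrier in electronic energy above the minimum at the reactant end of the path at ωB97M-V/def2-TZVP//B3LYP-D3(BJ)/def2-SVP in the gas phase. On the question of an intermediate, the path has a single stage. For the breaking bond itself, C2-C9 reaches half of its change at 53% of the stretch of the path in which the bonds change.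

Beyond the saddle point, the same two carbons remain the pair to look at, and at 74% of the stretch of the path in which the bonds change the electronic energy at B3LYP-D3(BJ)/def2-SVP in the gas phase is 15.2 kcal/mol above the minimum at the reactant end of the path, with C2-C9 at 2.23 Å (bond order 0.21). The point at 74% of that stretch is not the path's end: its energy stands 27.2 kcal/mol above the minimum at the product end of the path. The step carries a reaction energy of -12.0 kcal/mol in electronic energy between the minima at the two ends of the path at B3LYP-D3(BJ)/def2-SVP in the gas phase.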